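Begin with what the forecaster had in front of it: the drawn structures and the bonds that change, and no calculated number of any kind. The reaction it faced is this one: `CC(C)C[C:3](=[O:5])[CH:2]=[C:10]=[O:9].[CH:4]#[CH:8]>>CC(C)C[c:3]1[o:5][cH:4][cH:8][c:10](=[O:9])[cH:2]1`. As drawn, from left to right, this step is a [4+2] cycloaddition of an alpha-oxoketene with an alkyne to a 4H-pyran-4-one. Partner A is `CC(C)C[C:3](=[O:5])[CH:2]=[C:10]=[O:9]`, which bears C2, C3, O5, O9 and C10, and partner B is `[CH:4]#[CH:8]`, which bears C4 and C8.

What does the drawing settle? Two bonds form, O5-C4 and C10-C8. The product holds a six-membered ring with one oxygen in it. O9 stays on C10. What the drawing leaves open is everything that has to be known about the way there: how high the barrier stands, how long each new bond is at the transition state, and how far the ring has come at that point.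

The forecaster pictured C10 as an electrophilic end activated by O9 and by the carbonyl group at C3. It thought that O5 must act as a nucleophile toward C4. It reasoned that acetylene should react through its pi system as a mild nucleophile. The forecaster concluded that attack on C10 would drive the bonding. It expected C10-C8 to be quite advanced at the transition state and O5-C4 to be still long. The forecaster judged that unactivated acetylene would hold the barrier up, and it judged that the polarization of partner A and the pull toward the product ring would keep the barrier down. Strong exothermicity and a second bond barely formed should put the transition state early on the path.

Now the calculation, and the first thing to ask is whether any intermediate stands on the way. The path runs in one stage.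

What has to be known next is the length of each new bond. For the bond to oxygen, the calculation has O5-C4 at 1.35 Å at the product end of the path and O5-C4 at 2.17 Å at the transition state. The forecast of 2.65 Å for O5-C4 was 0.48 Å too long. Turning to the carbon-carbon bond, the optimised structures give C10-C8 at 1.47 Å at the product end of the path and C10-C8 at 2.11 Å at the transition state. The forecast of 2.05 Å for C10-C8 was 0.06 Å too short, which counts as a hit.

Lengths alone leave open how far each bond has come, and a careful reader wants a second measure. Bond orders are Wiberg bond orders in the IAO basis and charges are IAO charges, at B3LYP-D3(BJ)/def2-SVP. The two new bonds have a bond order of 0.20 for O5-C4 at the transition state and a bond order of 0.31 for C10-C8. What of the bonds already there? Partner A carries a bond order of 1.21 for C3-C2, a bond order of 1.61 for O5-C3 and a bond order of 1.45 for C2-C10. Beside them stand a bond order of 1.96 for C10-O9 and, on partner B, a bond order of 2.56 for C4-C8. Measured against the whole path, O5-C4 has made 17% of its change in bond order, and C10-C8 has made 29% of its change in bond order. The two forming bonds have made 23% of their change in bond order on average. Where on the path does this place the transition state? The blind forecast that the transition state would be early holds: the transition state is early.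

Has charge crossed between the partners by then? Partner B has given up 0.11 e of charge at the transition state, and partner A has taken up 0.11 e of charge at the transition state. At C4 the calculation sets -0.20 e on C4 at the reactant end of the path beside -0.05 e on C4 at the transition state. Which pair of frontier orbitals lies closer? The gap from the HOMO of partner A to the LUMO of partner B at B3LYP-D3(BJ)/def2-SVP, 7.9 eV, is larger than the gap from the HOMO of partner B to the LUMO of partner A at B3LYP-D3(BJ)/def2-SVP, 6.3 eV.

What remains is the energy. Energies are given in electronic energy at ωB97M-V/def2-TZVP//B3LYP-D3(BJ)/def2-SVP in the gas phase, unless something else is named, and a barrier is counted from the separated molecules. What does it cost to deform the two partners into their shapes at the saddle point? The electronic distortion energy of partner B at B3LYP-D3(BJ)/def2-SVP in the gas phase, 8.0 kcal/mol, is smaller than that of partner A, 15.9 kcal/mol. Set against that is an electronic interaction energy of -9.4 kcal/mol between the two distorted partners at the transition state at B3LYP-D3(BJ)/def2-SVP in the gas phase. How much does the whole step release? It comes with a reaction energy in electronic energy between the separate, relaxed molecules of the two sides at ωB97M-V/def2-TZVP//B3LYP-D3(BJ)/def2-SVP in the gas phase that comes to -58.7 kcal/mol.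

How high is the barrier itself? Two energies answer. The first is a barrier of 14.4 kcal/mol in electronic energy above the separated molecules at B3LYP-D3(BJ)/def2-SVP in the gas phase. The second is a barrier of 22.1 kcal/mol in electronic energy above the separated molecules at ωB97M-V/def2-TZVP//B3LYP-D3(BJ)/def2-SVP in the gas phase. The blind forecast of 20.0 kcal/mol for the barrier in electronic energy above the separated molecules at ωB97M-V/def2-TZVP//B3LYP-D3(BJ)/def2-SVP in the gas phase was 2.1 kcal/mol too low.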